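In `[H]/N=[C:6](/N)[NH:8][N:7]=[C:5]=O>>[H]/N=[C:6](/N)[N:7]1[C:5](=O)[NH:8]1`, a carbon bearing an imino and an amino group sits on N8, and an isocyanate group sits on the same nitrogen through its own nitrogen, N7. Two carbon-nitrogen bonds form, a carbon-nitrogen bond breaks and a carbon-nitrogen double bond becomes a single bond: this pattern the step shares with the other members of its class, steps that start from one molecule, all from a public data set, all recomputed at one level. Of a structure only the changing bonds, and which of them have an atom in common, decide on membership; 10 non-hydrogen atoms is the largest member's size. The reactant is a single open-chain molecule. C6 is a guanidine carbon: it holds the imino group, the amino group and N8. N8 carries one hydrogen and is joined to N7, which is double-bonded to C5, and C5 is double-bonded to oxygen. The four reacting atoms lie in an unbranched row: C6, N8, N7, C5. Of these, N8 alone carries a hydrogen. Each new bond links an end carbon of that row to the nitrogen two places along it. N8-C6 breaks and C6-N7 forms; N8-C5 forms and N7-C5 drops to a single bond. At the saddle point the reacting atoms form a ring of four atoms. The product holds a new ring of three atoms, made of C5, N7 and N8. C5 is now a carbonyl carbon bonded to both ring nitrogens, N7 bears the guanidine carbon C6, and N8 bears the hydrogen. The two barriers told here count from the minimum at the reactant end of the path; in this class one molecule passes through the saddle point; all at B3LYP-D3(BJ)/def2-SVP in the gas phase, the geometries and harmonic frequencies too. Vibrations keep half a quantum each even at absolute zero: the zero-point energy; its change on the way to the saddle point goes into the barrier. This step has an electronic barrier of 77.7 kcal/mol; with zero-point energy it stands at 74.5 kcal/mol: a correction of -3.2 kcal/mol. Among 97 steps of this class the correction runs from -3.4 kcal/mol to -1.0 kcal/mol in four cases of five, with -1.9 kcal/mol as its median; the step told here lies inside that range. To estimate a further step of this class, take 1.9 kcal/mol off its electronic barrier and expect to be within 1.5 kcal/mol, as for at least four in five counted steps. Tried on this step: 77.7 kcal/mol with 1.9 kcal/mol taken off comes to 75.8 kcal/mol; the calculation gives 74.5 kcal/mol: 1.3 kcal/mol off, inside the margin.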